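`[CH:5]#[N+:6][CH2-:1].CC(=O)c1ccc([C:4]#[C:3]C)cc1`

What happens to the barrier of this ring closure when the group on C4 is changed from 4-acetylphenyl to acetoxymethyl?

Let us begin with the drawing of the 4-acetylphenyl member: `[CH:5]#[N+:6][CH2-:1].CC(=O)c1ccc([C:4]#[C:3]C)cc1>>CC(=O)c1ccc([C:4]2=[C:3](C)[CH2:1][N:6]=[CH:5]2)cc1`. The small partner, `[CH:5]#[N+:6][CH2-:1]`, has a methylene end C1, a nitrogen N6 in the middle and a carbon C5 at the other end. In the second partner, `CC(=O)c1ccc([C:4]#[C:3]C)cc1`, the triple bond runs between C4 and C3. C3 carries a methyl group, and C4 carries the ring with its acetyl group in the para position. The new bonds are C5-C4 and C1-C3. The other member, `[CH:5]#[N+:6][CH2-:1].CC(=O)OC[C:4]#[C:3]C>>CC(=O)OC[C:4]1=[C:3](C)[CH2:1][N:6]=[CH:5]1`, keeps all of this and puts an acetoxymethyl group on C4. The change sits directly on an atom that gains a bond. In the 4-acetylphenyl member the ring is bonded to C4 itself; in the acetoxymethyl member a saturated carbon stands between C4 and the ester group.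

From these structures the forecaster reasoned that the filled orbital of the small partner should feed the empty orbital of the alkyne. It expected the ring and its acetyl group to pull electron density out of the triple bond and make that alkyne the better acceptor. The ester group would be insulated by the saturated carbon, and that alkyne should behave like a dialkyl alkyne and be a poor partner. The forecaster concluded that the 4-acetylphenyl member should have the lower barrier, by a gap that it named.

What follows is electronic energy at ωB97M-V/def2-TZVP on geometries from B3LYP-D3(BJ)/def2-SVP in the gas phase wherever nothing else is named, with each barrier counted from the complex of the two partners. Now for the order of the two barriers: the blind forecast that the 4-acetylphenyl member would have the lower barrier does not hold: the barrier in electronic energy above the complex of the two partners at ωB97M-V/def2-TZVP//B3LYP-D3(BJ)/def2-SVP in the gas phase for the acetoxymethyl member, 12.1 kcal/mol, is lower than that for the 4-acetylphenyl member, 16.6 kcal/mol. The blind forecast of 3.0 kcal/mol for the gap by which the 4-acetylphenyl member would lie below the other, both barriers taken in electronic energy above the complex of the two partners at ωB97M-V/def2-TZVP//B3LYP-D3(BJ)/def2-SVP in the gas phase, came out 7.5 kcal/mol too large. Set side by side, the barrier in electronic energy above the complex of the two partners at ωB97M-V/def2-TZVP//B3LYP-D3(BJ)/def2-SVP in the gas phase of the 4-acetylphenyl member lies 4.5 kcal/mol above that of the acetoxymethyl member.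

Next come the two transition states, and the atom to keep in mind is C4, which carries the changed group. By bond order is meant the Wiberg bond order in the IAO basis, by charge the IAO charge, at B3LYP-D3(BJ)/def2-SVP. The transition state is early in both members. The two members are about the same in the mean share of their change in bond order that the two forming bonds have made, the charge on C1, the charge on C4 and the charge on C3, all at the transition state. Now take the two new bonds in the acetoxymethyl member: at the transition state of the acetoxymethyl member, C1-C3 and C5-C4 are about equally far along. How evenly do the bonds change in each member? The synchronicity at the transition state of the acetoxymethyl member, 0.92, is larger than that at the transition state of the 4-acetylphenyl member, 0.81. Turning to the atom that bonds to C4, the charge on C5 at the transition state of the 4-acetylphenyl member, -0.10 e, is more positive than that at the transition state of the acetoxymethyl member, -0.13 e. At the product end of the path, the reaction energy in electronic energy between the minima at the two ends of the path at ωB97M-V/def2-TZVP//B3LYP-D3(BJ)/def2-SVP in the gas phase for the 4-acetylphenyl member, -87.8 kcal/mol, is higher than that for the acetoxymethyl member, -92.5 kcal/mol.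

The reader can set two further figures beside the barriers above. The 4-acetylphenyl member has a barrier for the 4-acetylphenyl member of 15.4 kcal/mol in electronic energy above the complex of the two partners at B3LYP-D3(BJ)/def2-SVP in the gas phase. The acetoxymethyl member has a barrier for the acetoxymethyl member of 10.7 kcal/mol in electronic energy above the complex of the two partners at B3LYP-D3(BJ)/def2-SVP in the gas phase.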